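In `CO/[CH:8]=[CH:1]/[CH2:2][SiH3:4]>>CO[C@H:8]([CH:1]=[CH2:2])[SiH3:4]`, the bond Si4-C8 has to form and the bond Si4-C2 has to break. The silyl group starts on the methylene carbon C2 and ends on C8, the carbon that carries the methoxy group from the beginning. It has to cross from one end of the three-carbon chain to the other. Along that chain, C2-C1 rises to a double bond and C1-C8 drops to a single bond. In the product, C8 bears a hydrogen, the methoxy group, the silyl group and C1. As drawn, from left to right, this step is a 1,3-silyl shift of an allylsilane.

Before any number is trusted, a sceptic has to ask what it is a number of. How high is the saddle point between these two structures? Counted from which form of the reactant, and in which kind of energy? Does the figure stay put when the level changes and the geometry stays?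

A convention has to come first: the level is ωB97M-V/def2-TZVP//B3LYP-D3(BJ)/def2-SVP in the gas phase and the energies are given in electronic energy, unless something else is named; a barrier is counted from the reactant at its lowest located minimum. With that settled, the calculation finds a barrier in electronic energy above the reactant at its lowest located minimum at ωB97M-V/def2-TZVP//B3LYP-D3(BJ)/def2-SVP in the gas phase that comes to 55.5 kcal/mol.

That is one level. What do the others give on the same structures? Keeping the structures of the saddle point and of the minima on both sides as B3LYP-D3(BJ)/def2-SVP gave them, the barrier in electronic energy above the reactant at its lowest located minimum in the gas phase is 57.5 kcal/mol at B3LYP-D3(BJ)/def2-SVP, 57.2 kcal/mol at B3LYP-D3(BJ)/6-31G(d), 58.6 kcal/mol at ωB97X-D/def2-SVP and 55.5 kcal/mol at ωB97M-V/def2-TZVP.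

What does each of two of these levels do when it is held against the level that built the geometries? For the first of them, set against B3LYP-D3(BJ)/def2-SVP, B3LYP-D3(BJ)/6-31G(d)//B3LYP-D3(BJ)/def2-SVP moves the barrier, counted from the reactant at its lowest located minimum, by 0.3 kcal/mol, which counts as about the same, both in electronic energy in the gas phase. For the second, set against B3LYP-D3(BJ)/def2-SVP, ωB97X-D/def2-SVP//B3LYP-D3(BJ)/def2-SVP raises the barrier, counted from the reactant at its lowest located minimum, by 1.1 kcal/mol, both in electronic energy in the gas phase.

One question remains: where does the step lead? The step has a reaction energy of 12.9 kcal/mol in electronic energy between the minima at the two ends of the path at B3LYP-D3(BJ)/def2-SVP in the gas phase. The path shows a reaction energy of 11.9 kcal/mol in electronic energy between the minima at the two ends of the path at ωB97M-V/def2-TZVP//B3LYP-D3(BJ)/def2-SVP in the gas phase.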